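`N#CC[C:7](CC#N)=[CH:1][CH2:4][N:8]=[N+:2]=[N-:5]`

N5-C7 and N8-C4 are the bonds in question in `N#CC[C:7](CC#N)=[CH:1][CH2:4][N:8]=[N+:2]=[N-:5]>>N#CC[C:7](CC#N)([CH:1]=[CH2:4])[N:5]=[N+:2]=[N-:8]`.

The step drawn here, read from left to right, is a [3,3]-sigmatropic shift of an allylic azide (Winstein rearrangement).

Which of the two is new, and which is gone? N5-C7 is new on the product side, and N8-C4 is gone from it.

What is the molecule on the left? It is an allylic azide with an open chain: N8 is the nitrogen bound to the methylene carbon C4, and C1, which bears one hydrogen, stands in the double bond to C7.

What is the molecule on the right? It is again an azide with an open chain, this time bound through N5 to C7.

What becomes of the carbon chain between the reacting ends? C1-C7 drops to a single bond and C4-C1 rises to a double bond, and C4 becomes a terminal methylene carbon.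

What sits at the reacting carbons? Two cyanomethyl groups stand on C7, and the azide on the right therefore sits on a carbon that bears these two groups and the vinyl group.

What happens at the nitrogen end? The three nitrogens form the chain N8, N2, N5, with N2 at its centre. N5 is the terminal nitrogen on the left and carries the formal negative charge there; N8 is the terminal nitrogen on the right and carries that charge there.

The two reaction energies told here are taken between the reactant and the product, each at its lowest located minimum, as the product side's energy less the reactant side's; in this class one molecule becomes another; everything here is at B3LYP-D3(BJ)/def2-SVP in the gas phase, the geometries and harmonic frequencies too. This step has an electronic reaction energy of -0.2 kcal/mol; with zero-point energy it stands at -0.8 kcal/mol: a correction of -0.6 kcal/mol. With the count of molecules unchanged no vibration is won from free motion or lost to it; each vibration holds zero-point energy even at absolute zero, and the correction comes from how stiff the vibrations are on either side. Taking every class together, over 14,077 computed steps in which one molecule becomes another, none larger than 26 non-hydrogen atoms, the correction has a median of 0.0 kcal/mol, and four in five lie between -0.9 kcal/mol and +1.8 kcal/mol; where no class is known, nothing is added to the electronic reaction energy; keep a margin of 1.8 kcal/mol. Among 108 counted steps of this class the median correction is -0.5 kcal/mol; -0.9 kcal/mol to -0.3 kcal/mol holds four in five; the step told here stands inside that range. For a further step of the class: take 0.5 kcal/mol off its electronic reaction energy to obtain the one with zero-point energy; margin 0.4 kcal/mol, that range's farthest reach from its median; the two margins come from how far the corrections scatter; the error of the level itself is in neither. Worked on this step, the rule by the count of molecules keeps -0.2 kcal/mol; computed: -0.8 kcal/mol; 0.6 kcal/mol apart, inside the count's margin of 1.8 kcal/mol. The class's rule yields -0.2 kcal/mol less 0.5 kcal/mol, that is -0.7 kcal/mol, and leaves 0.1 kcal/mol to the computed -0.8 kcal/mol: inside the class's margin of 0.4 kcal/mol; the nearer estimate is the class's.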